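Let us start at the board with what the forecaster saw: `CC(=O)[N-:9]/[N+:5](C)=[N:2]/C(F)F.Cl[C:6]#[CH:8]>>CC(=O)[N:9]1[N:5](C)[N:2](C(F)F)[CH:8]=[C:6]1Cl`. The forecaster thought that the chlorine on C6 would make that alkyne end the electrophilic one and would polarise the triple bond.

As drawn, from left to right, this step is a 1,3-dipolar cycloaddition of an azimine to an alkyne. We need names for the two molecules before we follow that thought any further. Partner A is `CC(=O)[N-:9]/[N+:5](C)=[N:2]/C(F)F`, which bears N2, N5 and N9, and partner B is `[CH:8]#[C:6]Cl`, which bears C6 and C8. In partner A, N9 carries the acetyl group and the formal negative charge, N5 carries the methyl group and the formal positive charge, and N2 carries the difluoromethyl group. In partner B, C6 carries the chlorine and C8 the hydrogen. Two bonds must form, N2-C8 and N9-C6, and the ring that closes has five atoms: N9, N5, N2, C8 and C6. In the product C6-C8 is drawn as a double bond, and N2-N5 drops to a single bond.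

Back to the forecaster. The forecaster reasoned that the charged N9 should reach toward the chlorinated C6. It expected N9-C6 to be the shorter of the two forming bonds at the transition state, with N2-C8 the longer one. The forecaster reasoned that the acetyl group on N9 and the difluoromethyl group on N2 should pull electron density away and make partner A less nucleophilic. The forecaster argued that the bending of the linear alkyne would slow the reaction further. It reasoned that the loss of translational and rotational freedom would add to the free-energy barrier. The forecaster pictured forming bonds that were still long and an alkyne bent only slightly; it concluded that the transition state should be early.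

Now we turn to the calculation. The path has a single stage. The optimised structure has N2-C8 at 2.08 Å at the transition state. The forecast of 2.35 Å for N2-C8 came out 0.27 Å too long. At the chlorinated end of the alkyne we find N9-C6 at 2.32 Å. The forecast of 2.20 Å for N9-C6 came out 0.12 Å too short, which counts as a hit. Side by side, N2-C8 at the transition state, 2.08 Å, is shorter than N9-C6, 2.32 Å. The forecaster's guess that N9-C6 would be the shorter of the two does not hold. For the finished ring, the path ends with N2-C8 at 1.43 Å at the product end of the path and N9-C6 at 1.42 Å.

Lengths alone give us no scale for the change, so we need one more convention on the board: charges are IAO charges and bond orders are Wiberg bond orders in the IAO basis, at B3LYP-D3(BJ)/def2-SVP. The two new contacts carry an N2-C8 bond order of 0.35 at the transition state and an N9-C6 bond order of 0.25. The bonds of the nitrogen chain and the alkyne stand at an N2-N5 bond order of 1.32, an N9-N5 bond order of 1.31 and a C8-C6 bond order of 2.44. N2-C8 stands at 34% of its change in bond order, and N9-C6 stands at 24% of its change in bond order. The two forming bonds have made 29% of their change in bond order on average, with a synchronicity of 0.83 at the transition state. As for the position along the path, the blind forecast that the transition state would be early holds: the transition state is early.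

Now the energies. The level is PBE0-D3(BJ)/def2-TZVP//B3LYP-D3(BJ)/def2-SVP in the gas phase and the energies are given in free energy (harmonic, 1 atm), unless something else is named; a barrier is counted from the separated molecules. For the reaction as a whole, the calculation gives a reaction energy of -55.6 kcal/mol in free energy (harmonic, 1 atm) between the separate, relaxed molecules of the two sides at PBE0-D3(BJ)/def2-TZVP//B3LYP-D3(BJ)/def2-SVP in the gas phase.

Which orbital pair should we write down? Partner A offers the LUMO of partner A at -2.8 eV at B3LYP-D3(BJ)/def2-SVP, and partner B offers the HOMO of partner B at -7.5 eV at B3LYP-D3(BJ)/def2-SVP. The gap from the HOMO of partner B to the LUMO of partner A at B3LYP-D3(BJ)/def2-SVP, 4.7 eV, is smaller than the gap from the HOMO of partner A to the LUMO of partner B at B3LYP-D3(BJ)/def2-SVP, 8.1 eV.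

What does it cost to bring each molecule into shape? The electronic distortion energy of partner A at B3LYP-D3(BJ)/def2-SVP in the gas phase, 6.1 kcal/mol, is smaller than that of partner B, 13.3 kcal/mol. Against that cost stands an electronic interaction energy of -10.7 kcal/mol between the two distorted partners at the transition state at B3LYP-D3(BJ)/def2-SVP in the gas phase. The 6.1 kcal/mol of electronic energy to distort partner A, the 13.3 kcal/mol of electronic energy to distort partner B and the electronic interaction energy of -10.7 kcal/mol between them add up to the barrier of 8.7 kcal/mol in electronic energy above the separated molecules at B3LYP-D3(BJ)/def2-SVP in the gas phase.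

That leaves one number for the board, the climb from the separated molecules: we arrive at a barrier of 25.2 kcal/mol in free energy (harmonic, 1 atm) above the separated molecules at PBE0-D3(BJ)/def2-TZVP//B3LYP-D3(BJ)/def2-SVP in the gas phase. The blind forecast of 27.0 kcal/mol for the barrier in free energy (harmonic, 1 atm) above the separated molecules at PBE0-D3(BJ)/def2-TZVP//B3LYP-D3(BJ)/def2-SVP in the gas phase came out 1.8 kcal/mol too high, which counts as a hit.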